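A: The step as drawn is `C[C:1](N[CH:9](N)[CH:3](C)[CH3:6])=[O:7]>>C[C:1]1([OH:7])N[CH:9]1N.C[CH:3]=[CH2:6]`. The forecaster thought of a retro-ene fragmentation with the carbonyl oxygen as hydrogen acceptor, fused with a ring closure.

B: What can anyone read off the drawing itself?

A: C9 carries the amino group and the amide nitrogen, and C3 carries a methyl group and C6. C9-C3 and C6-H6 break; C9-C1 and O7-H6 form. C3-C6 rises to a double bond, and C1-O7 drops to a single bond. C1, C9 and the amide nitrogen close a three-membered ring, and C1 ends up with a hydroxyl group and a methyl group. The reacting atoms C9, C1, O7, H6, C6 and C3 form a ring of six atoms.

B: How did the forecaster get from there to a barrier?

A: The forecaster reasoned that a hydrogen transfer over a long cyclic array would give a poorly organised transition state. It argued that the carbonyl pi bond would be sacrificed to build a three-membered ring. It thought the only return would be the new carbon-carbon pi bond and an oxygen-hydrogen bond that it mistook for a rather weak one, though an alcohol's oxygen-hydrogen bond is in fact strong. The forecaster concluded that all of this would push the barrier up.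

B: And the look of the saddle point?

A: The forecaster reasoned that the step would be uphill in electronic energy, so the transition state should resemble the products. It expected C6-H6 to be well broken and C9-C3 to be largely severed. The forecaster judged the transition state late.

B: Now the calculation. How is the climb counted?

A: Barriers are counted from the minimum at the reactant end of the path; unless something else is named they are given in electronic energy, in the gas phase, at M06-2X/def2-TZVP//B3LYP-D3(BJ)/def2-SVP.

B: And how high is it?

A: The calculation arrives at a barrier of 97.6 kcal/mol in electronic energy above the minimum at the reactant end of the path at M06-2X/def2-TZVP//B3LYP-D3(BJ)/def2-SVP in the gas phase. The blind forecast of 62.0 kcal/mol for the barrier in electronic energy above the minimum at the reactant end of the path at M06-2X/def2-TZVP//B3LYP-D3(BJ)/def2-SVP in the gas phase lies 35.6 kcal/mol under the calculated value.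

B: On to the geometry. What do the bond orders and charges refer to?

A: The bond orders are of Wiberg's kind, in the IAO basis and the charges are IAO charges, at B3LYP-D3(BJ)/def2-SVP. Take the carbon-carbon bond that breaks: the computed path starts from a C9-C3 distance of 1.55 Å at the reactant end of the path and arrives at a C9-C3 distance of 2.50 Å at the transition state. The forecast of 2.15 Å for C9-C3 is 0.35 Å shorter than the calculated value.

B: What about the hydrogen leaving C6?

A: Its bond starts from a C6-H6 distance of 1.10 Å at the reactant end of the path and arrives at a C6-H6 distance of 1.27 Å at the transition state. The forecast of 1.40 Å for C6-H6 is 0.13 Å longer than the calculated value.

B: And the two bonds that form?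

A: The ring bond stands at a C9-C1 distance of 1.80 Å, and then at a C9-C1 distance of 1.49 Å at the product end of the path. The bond to oxygen stands at an O7-H6 distance of 1.34 Å at the transition state, and then at an O7-H6 distance of 0.97 Å at the product end of the path.

B: How do the bond orders compare within each pair?

A: For the pair that break, the bond order of C9-C3 at the transition state, 0.27, is smaller than that of C6-H6, 0.54. For the pair that form, the bond order of C9-C1 at the transition state, 0.51, is larger than that of O7-H6, 0.33. The two remaining bonds show a bond order of 1.35 for C3-C6 at the transition state and a bond order of 1.33 for C1-O7.

B: Does the travelling hydrogen change its charge?

A: The computed values give H6 with a charge of 0.12 e at the reactant end of the path and H6 with a charge of 0.24 e at the transition state. Its new partner has O7 with a charge of -0.49 e at the reactant end of the path and O7 with a charge of -0.50 e at the transition state.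

B: Is there any intermediate along the way?

A: The path has a single stage, and along the path C9-C1 and O7-H6 change together.

B: Then how far has each bond come at the top?

A: C9-C3 has covered 73% of the way to its product bond order at the transition state, and C6-H6 has covered 45% of the way to its product bond order. C9-C1 has covered 54% of the way to its product bond order, and O7-H6 has covered 40% of the way to its product bond order. C6-H6 and O7-H6 are about equally far along at the transition state. Over the whole set, the four forming and breaking bonds have made 53% of their change in bond order on average at the transition state. The blind forecast that the transition state would be late does not hold: the transition state is central.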